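Note to self on one azide step. All the forecaster could see were the drawn structures, the bonds that change, the level and the medium. No number of the calculation reached it.

The reaction as drawn: `C[N:6]=[N+:1]=[N-:8].C/[CH:7]=[CH:5]\C1OCCO1>>C[N:6]1[N:1]=[N:8][C@@H:5](C2OCCO2)[C@H:7]1C`.

As drawn, from left to right, this step is a 1,3-dipolar cycloaddition of an azide to an alkene.

Partner A is `C[N:6]=[N+:1]=[N-:8]`, which bears N1, N6 and N8, and partner B is `C/[CH:7]=[CH:5]\C1OCCO1`, which bears C5 and C7.

Read the structures before anything else. Partner A carries a methyl group on N6, N1 in the middle holds the formal positive charge, and N8 is the terminal nitrogen with the formal negative charge. Partner B is a cis alkene: C7 carries a methyl group, and C5 carries a five-membered acetal ring with two oxygens. N6-C7 and N8-C5 are the two new bonds. C7-C5 drops to a single bond. N6-N1 drops to a single bond as well. The atoms N6, N1, N8, C5 and C7 end up in a five-membered ring, and the product has a drawn double bond between N1 and N8.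

Now the forecast, from the structures alone. The forecaster reasoned that neither the methyl group nor the acetal would bias the alkene strongly toward one end of the dipole. It reasoned that the cost of bending the azide and pyramidalizing the alkene carbons should set the barrier. It expected the cis arrangement of the two substituents to add to that cost. From this the forecaster guessed one figure for the climb from the complex of the two partners. The forecaster mistook N8 for the more nucleophilic end of the dipole, which in an azide is the substituted nitrogen, N6. It reasoned that the contact between N6 and C7, each carrying a methyl group, would be the harder one to make. N8-C5 should then be the shorter contact at the transition state, and N6-C7 should be the longer one. The forecaster assumed that both bonds would stay away from their final lengths while the alkene carbons had only partly pyramidalized. It concluded that the transition state should be central.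

On to the saddle point. The calculation locates a transition state with a single imaginary frequency of 401i cm-1, and the path has a single stage. The reacting atoms form a ring of five atoms there.

Take the two forming bonds one at a time. On the methyl side, the optimised structure has an N6-C7 distance of 2.18 Å at the transition state. The forecast of 2.30 Å for N6-C7 was 0.12 Å too long, which counts as a hit. For the bond to the acetal-bearing carbon, the saddle point shows an N8-C5 distance of 2.16 Å. The forecast of 2.15 Å for N8-C5 was 0.01 Å too short, which counts as a hit. For comparison, the closed ring has an N6-C7 distance of 1.47 Å at the product end of the path and an N8-C5 distance of 1.49 Å.

How far have the bonds come? A note on terms: by bond order is meant the Wiberg bond order in the IAO basis, by charge the IAO charge, at B3LYP-D3(BJ)/def2-SVP. The bond order of N6-C7 at the transition state, 0.31, and that of N8-C5, 0.34, are about the same. The bonds of the two molecules themselves stand at a bond order of 1.44 for N6-N1 at the transition state, a bond order of 1.54 for C7-C5 and a bond order of 2.09 for N1-N8. N6-C7 has made 32% of its change in bond order, and N8-C5 has made 35% of its change in bond order. On average the two forming bonds stand at 33% of their change in bond order. The blind forecast that the transition state would be central does not hold: this is an early transition state.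

Now the energies: here the level is ωB97M-V/def2-TZVP//B3LYP-D3(BJ)/def2-SVP in the gas phase, energies are told in electronic energy and a barrier is measured from the complex of the two partners, save where something else is named. For the step as drawn, the calculation has a reaction energy of -28.8 kcal/mol at ωB97M-V/def2-TZVP//B3LYP-D3(BJ)/def2-SVP in the gas phase, in electronic energy, between the minima at the two ends of the path.

On the orbital side, the calculation places the HOMO of partner A at -7.0 eV at B3LYP-D3(BJ)/def2-SVP and the LUMO of partner A at -0.8 eV at B3LYP-D3(BJ)/def2-SVP. For the alkene it places the HOMO of partner B at -6.8 eV at B3LYP-D3(BJ)/def2-SVP and the LUMO of partner B at 0.2 eV at B3LYP-D3(BJ)/def2-SVP. The gap from the HOMO of partner B to the LUMO of partner A at B3LYP-D3(BJ)/def2-SVP, 6.1 eV, is smaller than the gap from the HOMO of partner A to the LUMO of partner B at B3LYP-D3(BJ)/def2-SVP, 7.2 eV. As for charge at the saddle point, partner B has given up 0.04 e of charge at the transition state, and partner A has taken up 0.04 e of charge at the transition state.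

Next, the price of reshaping the two molecules. The electronic distortion energy of partner B at B3LYP-D3(BJ)/def2-SVP in the gas phase, 8.2 kcal/mol, is smaller than that of partner A, 20.3 kcal/mol. The reshaped molecules then meet with an electronic interaction energy of -16.7 kcal/mol between the two distorted partners at the transition state at B3LYP-D3(BJ)/def2-SVP in the gas phase. The 20.3 kcal/mol of electronic energy to distort partner A, the 8.2 kcal/mol of electronic energy to distort partner B and the electronic interaction energy of -16.7 kcal/mol between them add up to the barrier of 11.8 kcal/mol in electronic energy above the separated molecules at B3LYP-D3(BJ)/def2-SVP in the gas phase.

For the step itself, the calculation arrives at a 24.3 kcal/mol barrier at ωB97M-V/def2-TZVP//B3LYP-D3(BJ)/def2-SVP in the gas phase, in electronic energy, above the complex of the two partners. The blind forecast of 23.0 kcal/mol for the barrier in electronic energy above the complex of the two partners at ωB97M-V/def2-TZVP//B3LYP-D3(BJ)/def2-SVP in the gas phase was 1.3 kcal/mol too low, which counts as a hit.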